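Notes for later, starting from the drawing. In `[NH2:7][CH:8]1C[CH:5]1O` there is a three-membered carbon ring: C8 carries the amino group, C5 carries the hydroxyl group, and one methylene links the two carbons on its far side. C8 and C5 are also bonded directly to each other, which puts nitrogen on one ring carbon and oxygen on its neighbour. The other molecule, `[CH2:9]=[CH2:4]`, carries only hydrogens: two methylene ends, C4 and C9, joined by a double bond.

Written out, the step is `O[CH:5]1C[CH:8]1[NH2:7].[CH2:9]=[CH2:4]>>[H]/[N:7]=[CH:8]/C[CH:5](O)[CH2:4][CH3:9]`.

Reading across the arrow: C5-C8 breaks and the ring is gone. C5-C4 forms, and the hydroxyl group stays on C5. H7 moves from N7 to C9: N7-H7 breaks and C9-H7 forms. C8-N7 rises to a double bond, and C4-C9 drops to a single bond. That makes two bonds formed and two broken, and the product is an open chain with an imine at one end and an ethyl group on C5. At the saddle point the reacting atoms form a ring of six atoms: H7, N7, C8, C5, C4 and C9.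

The saddle point and the minima on both sides were optimised at B3LYP-D3(BJ)/def2-SVP, and every other level here is a single point on those geometries. Open questions: what does each other level do to the barrier, and by how much? How high does the barrier stand at each level? The level is B3LYP-D3(BJ)/def2-SVP in the gas phase and the energies are given in electronic energy, unless something else is named; a barrier is counted from the separated molecules.

Shifts come first. At B3LYP-D3(BJ)/def2-SVP, in electronic energy, the D3(BJ) dispersion term lowers the barrier, counted from the separated molecules, by 6.2 kcal/mol. The other two levels differ from the geometries' own in functional and in basis set alike. Set against B3LYP-D3(BJ)/def2-SVP, M06-2X/def2-TZVP//B3LYP-D3(BJ)/def2-SVP raises the barrier, counted from the separated molecules, by 10.9 kcal/mol, both in electronic energy in the gas phase. For the last of them, set against B3LYP-D3(BJ)/def2-SVP, ωB97M-V/def2-TZVP//B3LYP-D3(BJ)/def2-SVP raises the barrier, counted from the separated molecules, by 11.3 kcal/mol, both in electronic energy in the gas phase.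

Now the barriers themselves, in the same order of levels. The calculation has a barrier of 49.3 kcal/mol in electronic energy above the separated molecules at B3LYP-D3(BJ)/def2-SVP in the gas phase. Next to it comes a barrier of 55.5 kcal/mol in electronic energy above the separated molecules at B3LYP/def2-SVP//B3LYP-D3(BJ)/def2-SVP in the gas phase. Then comes a barrier of 60.2 kcal/mol in electronic energy above the separated molecules at M06-2X/def2-TZVP//B3LYP-D3(BJ)/def2-SVP in the gas phase. Closing the row stands a barrier of 60.6 kcal/mol in electronic energy above the separated molecules at ωB97M-V/def2-TZVP//B3LYP-D3(BJ)/def2-SVP in the gas phase.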